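`CC(=O)c1ccc([C:1]2=[C:9](Cl)[C:6](=[O:2])[C:4](=[O:3])[O:5]2)cc1>>CC(=O)c1ccc([C:1]([C:9](Cl)=[C:6]=[O:2])=[O:5])cc1.[C-:4]#[O+:3]`

`Fc1ccccc1[C:1]1=[C:9](Cl)[C:6](=[O:2])[C:4](=[O:3])[O:5]1>>[O+:3]#[C-:4].Fc1ccccc1[C:1](=[O:5])[C:9](Cl)=[C:6]=[O:2]`

As drawn, from left to right, either reaction is a loss of carbon monoxide from a furan-2,3-dione to an alpha-oxoketene.

The single change between the two structures is the aryl group on C1: the 4-acetylphenyl member carries a phenyl ring with an acetyl group on the ring carbon opposite the one bonded to C1, and the 2-fluorophenyl member a phenyl ring with fluorine on a ring carbon adjacent to the one bonded to C1. Each reactant is built on a five-membered ring of four carbons and one oxygen, with two adjacent carbonyl groups and a chlorine substituent. Within this ring, C1 is double-bonded to C9 and singly bonded to O5; C9 bears the chlorine; C6 bears O2; C4 bears O3 and closes the ring to O5. In both reactions, as drawn, two bonds break, O5-C4 and C4-C6, and no bond forms between atoms that were apart. O5-C1 rises to a double bond, and C4-O3 to a triple bond. C9-C1 drops to a single bond, and C6-C9 rises to a double bond, which gives the ketene unit running from C9 through C6 to O2. The changed group sits on C1, an atom that keeps its three bonded neighbours and is bonded to O5, one end of a breaking bond; the acetyl group and the fluorine lie further off, on the aryl ring. C4 and O3 make up carbon monoxide, and the remainder is an alpha-oxoketene with the aryl group on C1, now a ketone carbon, and chlorine on C9.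

For either member a barrier is the height above the reactant at its lowest located minimum; all barriers here come from one level, B3LYP-D3(BJ)/def2-SVP, in the gas phase; a gap is called only where it is larger than 1.0 kcal/mol; both kinds of energy are computed on one set of geometries, optimised at B3LYP-D3(BJ)/def2-SVP, with the harmonic frequencies from there; zero-point-corrected means that the zero-point energy of the harmonic vibrations is added to the electronic energy.

The 4-acetylphenyl member comes to a barrier of 35.0 kcal/mol in electronic energy, the 2-fluorophenyl member to one of 32.6 kcal/mol; between the two lies a gap of 2.4 kcal/mol, the 2-fluorophenyl member being the lower.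

In the zero-point-corrected energy the barrier is 32.0 kcal/mol for the 4-acetylphenyl member and 29.6 kcal/mol for the 2-fluorophenyl member; the gap is 2.4 kcal/mol, and the lower barrier is the 2-fluorophenyl member's.

With the change of the kind of energy the 4-acetylphenyl member's barrier moves by -3.0 kcal/mol and the 2-fluorophenyl member's by -3.0 kcal/mol; the gap, the 2-fluorophenyl member's barrier less the 4-acetylphenyl member's, stays at -2.4 kcal/mol: unchanged to the tenth.

With 345 pairs of 238 reactions of this class counted, the same change of the kind of energy moves a barrier by 2.8 kcal/mol in the median and a pair's gap by 0.1 kcal/mol, sizes without sign; eight of ten gaps move by 0.2 kcal/mol or less; where the gap is called in electronic energy, in 196 pairs, the order holds in the zero-point-corrected energy in 191, turns in none and is too close to call in 5; this pair is among those counted.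

Should a further pair of this class come up, the gap in electronic energy carries over to the zero-point-corrected energy as it is, within 0.2 kcal/mol in eight cases of ten; a barrier by itself moves by 2.8 kcal/mol in the median, at least twice as far as a gap (0.1 kcal/mol); these numbers leave aside how near the harmonic treatment comes to the truth.

This pair's own move of the gap, 0.0 kcal/mol, lies within the 0.2 kcal/mol that covers eight cases of ten; and the order stands: the lower barrier is the 2-fluorophenyl member's in electronic energy and in the zero-point-corrected energy.

How often such an estimate holds was counted on some computed cases of the class; for further cases it may hold less often.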